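How high is the barrier of this radical step, and how long is the forming bond at its transition state? The forecaster saw only the drawn reaction, `[CH:6](=[CH2:8])[c:4]1c(c(c2cc(Br)ccc2o1)=O)CN(Cc1ccccc1)/C(C(=O)OC)=C/C(=O)OC.C[CH:2]C>>c1cccc(CN(Cc2[c:4]([CH:6][CH2:8][CH:2](C)C)oc3c(cc(Br)cc3)c2=O)/C(=C/C(=O)OC)C(=O)OC)c1`, with the bonds that change; it saw no computed number.

The change drawn is an attack of a carbon radical on the methylene carbon of a vinyl arene.

In the product C8-C2 is a new bond, C8-C6 drops to a single bond, and the unpaired electron stands on C6, which is bonded to the ring carbon C4.

The forecaster reasoned that the isopropyl radical was electron-rich and fairly nucleophilic. It reasoned that the vinyl group, on the electron-poor position of the pyranone ring and conjugated with the ketone, would behave much like an acceptor-substituted alkene. This polar match should lower the barrier. Attack at the unsubstituted C8 should also be easy. The radical on C6 should be delocalised into the ring and toward the carbonyl group; the forecaster also expected the ring oxygen to offer some further stabilisation, probably mistakenly, as that oxygen sits on C4, the middle carbon of the allyl unit, which the unpaired electron largely skips. The forecaster concluded that the step would be clearly exothermic, with an early transition state. An early transition state would have a long forming C8-C2 bond. The forecaster judged that the two methyl groups of the radical would add some repulsion. It reasoned that the barrier would also include the lost dispersion contact between the partners, and that the tighter transition state would cost a little entropy and add some zero-point energy.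

A neural network potential named OrbMol v2 provided both geometries and energies.

The measure is gas-phase free energy (1 atm, 298 K, low modes treated after Grimme), from the complex of the two partners.

For this step the calculation returns a barrier that comes to 7.0 kcal/mol. Just one starting conformer and arrangement of the partners was followed.

The blind forecast of 7.0 kcal/mol for the barrier proved right to the printed digit.

The step also comes with a -28.3 kcal/mol reaction energy from one end of the path to the other.

Now the geometry. The vinyl double bond shows a C8-C6 distance of 1.33 Å at the path's start, a C8-C6 distance of 1.35 Å in the transition state and a C8-C6 distance of 1.49 Å at the end of the path. The bond from C6 into the ring shows a C6-C4 length of 1.46 Å in the path's first minimum, a C6-C4 distance of 1.44 Å at the saddle point and a C6-C4 distance of 1.39 Å at the product end of the path. The new bond has C8-C2 measuring 1.54 Å at the product end of the path and a C8-C2 distance of 2.40 Å in the transition structure.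

The guess of 2.33 Å for C8-C2 ended up 0.07 Å too short. The potential approximates ωB97M-V/def2-TZVPD.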